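Two reactions for these notes: the formyl member, `CCC[C:8]#[N+:6][S-:2].O=C[CH:5]=[CH2:7]>>CCC[C:8]1=[N:6][S:2][CH2:7][C@H:5]1C=O`, and the 3-furyl member, `CCC[C:8]#[N+:6][S-:2].c1cc([CH:5]=[CH2:7])co1>>CCC[C:8]1=[N:6][S:2][CH2:7][C@@H:5]1c1ccoc1`. The two reactions shown share their class: either one, taken from left to right as drawn, is a 1,3-dipolar cycloaddition of a nitrile sulfide to an alkene. Both members share one left-hand partner, the nitrile sulfide `CCC[C:8]#[N+:6][S-:2]`: a propyl chain on C8, a triple bond C8-N6, then S2 on N6, with the formal plus on N6 and the formal minus on S2. The other partner on the left is a terminal alkene in each case, with the double bond C5-C7 and C7 as its methylene end. In the formyl member that partner is `[CH2:7]=[CH:5]C=O`, in the 3-furyl member `[CH2:7]=[CH:5]c1ccoc1`. On the right stands one molecule per member, `CCC[C:8]1=[N:6][S:2][CH2:7][C@H:5]1C=O` for the formyl member and `CCC[C:8]1=[N:6][S:2][CH2:7][C@@H:5]1c1ccoc1` for the 3-furyl member, each with a five-membered ring and no formal charges. The bond changes are the same for both members. C8-C5 forms and S2-C7 forms. C8-N6 drops to a double bond, and C5-C7 drops to a single bond. No bond between the labelled atoms is gone. The ring runs C8, N6, S2, C7, C5 and back to C8. The one group changed is the substituent on C5: the formyl group in the formyl member, the 3-furyl group in the 3-furyl member, attached through a ring carbon of the furan. On the left it sits directly on C5, an alkene carbon whose bonds change. On the right it sits on the same atom, now a ring carbon bonded to C8 and C7. The reaction energies compared are electronic ones, for the gas phase; structures are not part of the comparison: reactants and products are those optimised at B3LYP-D3(BJ)/def2-SVP for both levels; which member has the lower, that is the more negative, reaction energy is said only for differences above 1.0 kcal/mol; one definition serves both members: right-hand side less left-hand side, taken between the separate, relaxed molecules of the two sides. Taken at B3LYP/def2-SVP, the reaction energy is -31.4 kcal/mol in the formyl member's case and -31.3 kcal/mol in the 3-furyl member's: a difference of 0.1 kcal/mol, too close to call. The formyl member has a reaction energy of -40.1 kcal/mol at B3LYP-D3(BJ)/def2-SVP, the 3-furyl member one of -41.4 kcal/mol; the 3-furyl member's reaction energy is the lower of the two, by 1.3 kcal/mol. On paper, the 3-furyl member's reaction forwards and the formyl member's backwards add up to an exchange, whose energy is the 3-furyl member's reaction energy less the formyl member's. The step from B3LYP/def2-SVP to B3LYP-D3(BJ)/def2-SVP changes the reaction energy of the formyl member by -8.7 kcal/mol and that of the 3-furyl member by -10.1 kcal/mol; that takes the difference from +0.1 kcal/mol to -1.3 kcal/mol: a change of 1.4 kcal/mol. For this class the count runs over 1,131 pairs, which draw on 621 reactions: a pair's difference changes by a median of 0.9 kcal/mol, against 10.1 kcal/mol for a reaction energy alone, both as sizes; in eight pairs out of ten the change is 1.9 kcal/mol or less; of 879 pairs with a lower member at B3LYP/def2-SVP, that member is still the lower at B3LYP-D3(BJ)/def2-SVP in 792, the other one in 6, and the call is too close in 81; this pair was itself counted. In the case of one more pair from this class, the difference at B3LYP-D3(BJ)/def2-SVP can be put equal to the one at B3LYP/def2-SVP, a rule that is off by 1.9 kcal/mol or less eight times out of ten; the lower member stays the lower in 792 of 879 pairs that can be ranked; one reaction energy alone shifts by 10.1 kcal/mol in the median, at least double the 0.9 kcal/mol of a difference; the accuracy of either level is not what these counts test. The rule, applied to this pair, misses by 1.4 kcal/mol, within the 1.9 kcal/mol allowed; the call is too close at B3LYP/def2-SVP; at B3LYP-D3(BJ)/def2-SVP the lower reaction energy belongs to the 3-furyl member.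

How often such an estimate holds was counted on some computed cases of the class; for further cases it may hold less often.

On the same geometries the more reliable ωB97M-V/def2-TZVP gives reaction energies of -46.7 kcal/mol for the formyl member and -48.8 kcal/mol for the 3-furyl member.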